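Bonds to account for in `C[C:1]1=[CH:10][CH2:4][CH:3]=[C:9](c2cccc(C#N)c2)[CH2:8]1>>C[c:1]1[cH:10][cH:4][cH:3][c:9](-c2cccc(C#N)c2)[cH:8]1.[H][H]`: H4-H8 has to be made, H4-C4 and C8-H8 have to be broken. The step drawn here, read from left to right, is a loss of dihydrogen from a cyclohexa-1,4-diene to an arene.

Keep the atoms straight. Reading the labelled reactant around its ring gives C1, C10, C4, C3, C9, C8 and back to C1, six ring carbons in all. The double bonds of the diene are C10-C1 and C9-C3. C4 and C8 are the two methylene carbons, and they stand opposite each other across the ring: C4 reaches C8 by way of C10 and C1 on one side, and by way of C3 and C9 on the other. Each methylene carbon gives up one hydrogen, H4 from C4 and H8 from C8, and keeps its other hydrogen, which carries no label. The two named hydrogens leave as one molecule, the dihydrogen on the right-hand side. Count for the step: two bonds break, one forms.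

Then the ring bonds. C4-C10, C4-C3, C1-C8 and C8-C9 are single in the diene and gain double-bond character in the arene. C10-C1 and C9-C3 are double in the diene and give up double-bond character in the arene. That covers all six bonds of the ring.

Now what sits on the reacting atoms and next to them. C1 carries a methyl group. C9 carries a phenyl ring, and that ring has a cyano group meta to its link to C9. Both substituted carbons are neighbours of C8, which stands between them. C4 has C10 and C3 as neighbours, and each of those bears one hydrogen and no other group. H8 therefore starts on a carbon flanked by the two substituted ring carbons, and H4 on a carbon flanked by two unsubstituted ones. In the product the methyl group and the phenyl ring stand meta to each other across C8, and C4 and C8 carry one hydrogen each. No bond of the methyl group, the phenyl ring or the cyano group appears among those that change. One molecule goes in, the arene and dihydrogen come out.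

How far a bond has come means the share that it has made of its change in Wiberg bond order between the path's two ends; energies are electronic, at B3LYP-D3(BJ)/def2-SVP, in the gas phase, counted from the minimum at the reactant end of the path. 46.5 kcal/mol up to the saddle point, -1.4 kcal/mol from end to end of the path. At the saddle point H4-H8 measures 1.03 Å (bond order 0.43), H4-C4 measures 1.51 Å (bond order 0.45) and C8-H8 measures 1.50 Å (bond order 0.46). There the three forming and breaking bonds have come 48% of their way on the mean; in its class, 45 steps computed alike, the median is 47% and eight of ten lie between 46% and 48%: this step lies at the upper edge of that span, within a point of its end. Up to a reaction energy of -3.4 kcal/mol, their median, these steps make up the more downhill half, with saddle points at a median of 46%; the other half at 48%: in this class the bonds have come less far at the saddle points of the more downhill steps; this step is of the less downhill half. The 87 classes computed alike, cut in three by their median reaction energies: in the most downhill third (-107.9 kcal/mol to -31.5 kcal/mol) the classes' saddle points lie at a median of 27%, in the middle third at 39%, in the third at the uphill end (-9.5 kcal/mol to +39.7 kcal/mol) at 51%; this step's class, at -3.4 kcal/mol, is of the last third; for related steps textbooks know this direction, the more downhill the earlier the saddle point, as the Hammond postulate. Eight of ten or more of the steps of this step's class keep within one point of its median; allow for as much on a next step of the class; less far the more downhill that next step is.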